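Notes on one step, starting from what sits where: `CCC[C:2]#[N+:7][S-:6].c1cc([C:9]#[CH:4])ccn1>>CCC[c:2]1[n:7][s:6][cH:4][c:9]1-c1ccncc1`. On the left, C2 carries a propyl chain and is triply bonded to N7, which has a formal plus charge. S6 hangs on N7 and has a formal minus charge. In the other molecule, C9 carries the pyridine ring and is triply bonded to C4, the alkyne end with its hydrogen. On the right, the propyl chain and the pyridine ring stand on neighbouring ring carbons, C2 and C9. Two bonds form, C2-C9 and S6-C4. Neither partner loses an atom. The product ring has five atoms: three carbons, a nitrogen and a sulfur.

As drawn, from left to right, this step is a 1,3-dipolar cycloaddition of a nitrile sulfide to an alkyne.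

What would one say about the energies before seeing any numbers? The forecaster judged the dipole to be quite reactive. It reasoned that the pyridyl ring would lower the accepting orbital of the alkyne a little. In the forecaster's view that ring would also ease the growing bond to C2. The forecaster inferred its barrier from these points. For the overall energy change, the forecaster reasoned that a weak dipole pi system and an alkyne pi bond would be traded for two sigma bonds and an aromatic ring. It expected the instability of the dipole to add to the energy released.

How high is the climb, in numbers? Unless something else is named, an energy here is an electronic energy at ωB97M-V/def2-TZVP on geometries from B3LYP-D3(BJ)/def2-SVP in the gas phase, and a barrier is counted from the separated molecules. The calculation gives an 8.4 kcal/mol barrier in electronic energy above the separated molecules at ωB97M-V/def2-TZVP//B3LYP-D3(BJ)/def2-SVP in the gas phase for this saddle point. The blind forecast of 14.0 kcal/mol for the barrier in electronic energy above the separated molecules at ωB97M-V/def2-TZVP//B3LYP-D3(BJ)/def2-SVP in the gas phase was 5.6 kcal/mol too high.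

Same geometries now, other levels side by side. With the saddle point and the minima on both sides kept as optimised at B3LYP-D3(BJ)/def2-SVP, the barrier in electronic energy above the separated molecules in the gas phase comes to 4.0 kcal/mol at B3LYP-D3(BJ)/def2-SVP, 4.4 kcal/mol at B3LYP-D3(BJ)/6-31G(d), 9.1 kcal/mol at M06-2X/6-311+G(d,p), 9.0 kcal/mol at M06-2X/6-31G(d) and 8.4 kcal/mol at ωB97M-V/def2-TZVP. Each shift below is taken against the level that produced the geometries. To begin with, in electronic energy in the gas phase, the change from B3LYP-D3(BJ)/def2-SVP to B3LYP-D3(BJ)/6-31G(d)//B3LYP-D3(BJ)/def2-SVP moves the barrier, counted from the separated molecules, by 0.3 kcal/mol, which counts as about the same. Next, in electronic energy in the gas phase, the change from B3LYP-D3(BJ)/def2-SVP to M06-2X/6-31G(d)//B3LYP-D3(BJ)/def2-SVP raises the barrier, counted from the separated molecules, by 5.0 kcal/mol. Last, in electronic energy in the gas phase, the change from B3LYP-D3(BJ)/def2-SVP to M06-2X/6-311+G(d,p)//B3LYP-D3(BJ)/def2-SVP raises the barrier, counted from the separated molecules, by 5.1 kcal/mol.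

Where does the step lead? The path ends on a reaction energy of -78.2 kcal/mol in electronic energy between the minima at the two ends of the path at ωB97M-V/def2-TZVP//B3LYP-D3(BJ)/def2-SVP in the gas phase. The geometry level has a reaction energy of -70.2 kcal/mol in electronic energy between the minima at the two ends of the path at B3LYP-D3(BJ)/def2-SVP in the gas phase. The separate molecules show a reaction energy of -84.9 kcal/mol in electronic energy between the separate, relaxed molecules of the two sides at ωB97M-V/def2-TZVP//B3LYP-D3(BJ)/def2-SVP in the gas phase. The blind forecast of -68.0 kcal/mol for the reaction energy in electronic energy between the separate, relaxed molecules of the two sides at ωB97M-V/def2-TZVP//B3LYP-D3(BJ)/def2-SVP in the gas phase was 16.9 kcal/mol too high.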